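Take the reactant `CC(C)(C)[C:7]1=[CH:4][CH2:5][O:1][C:9](=O)[CH2:2]1` and read it as drawn before you think about any energy. The ring has six atoms. Walk round it from C7, which carries the tert-butyl group and a double bond to C4. C4 bears one hydrogen and is joined to the methylene carbon C5. C5 is bonded to the ring oxygen O1, and O1 to the carbonyl carbon C9, which also holds the second oxygen of the lactone. C9 is joined to the methylene carbon C2, and C2 closes the ring back on C7. So the ester group sits on one side of the ring, the tert-butyl group on the other, and a methylene carbon lies on each side of the ester group.

What has to happen to these atoms? Compare the two ends. The step drawn here, read from left to right, is a retro-hetero-Diels-Alder loss of carbon dioxide from a 3,6-dihydro-2-pyranone to a diene. Two ring bonds break, C2-C9 and C5-O1. C2-C7 rises to a double bond, and so does C4-C5, while C7-C4 drops to a single bond. O1-C9 rises to a double bond as well, so C9 leaves with both its oxygens. The four carbons C2, C7, C4 and C5 stay joined as a chain, with the tert-butyl group still on C7. The two products are `C=CC(=C)C(C)(C)C` and `O=C=O`.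

What could you say from the drawing alone? A forecaster tried exactly that, with no calculation to lean on. The forecaster reasoned that both ring bonds and the pi system would reorganise in a single concerted transition state without an intermediate. The forecaster argued that the two breaking bonds would still behave differently. It reasoned that C5-O1 would lead because negative charge could flow onto the oxygens while C5 would become an allylic cationic centre. The forecaster thought that the tert-butyl group on C7 would help that cation. It expected C2-C9 to offer no such help, and it reasoned that this nonpolar bond would lag and break largely once the carbon-oxygen bond was already long. How costly should all this be? The forecaster judged that breaking two ring bonds would be expensive, and that the tert-butyl group and the polar character should lower the barrier somewhat. The forecaster concluded that the transition state should lie late because the step would be electronically uphill or near thermoneutral and both bonds would need to stretch a long way.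

Now walk the path yourself. The level is B3LYP-D3(BJ)/def2-SVP in the gas phase and the energies are given in electronic energy, unless something else is named; a barrier is counted from the minimum at the reactant end of the path. By bond order is meant the Wiberg bond order in the IAO basis.

Keep your eye on the two breaking bonds, and stop with them at the top of the climb. 51% into the stretch of the path in which the bonds change, the electronic energy at B3LYP-D3(BJ)/def2-SVP in the gas phase stands at 38.3 kcal/mol above the minimum at the reactant end of the path; C2-C9 is 1.73 Å long (bond order 0.66), C5-O1 is 2.23 Å long (0.27).

Where exactly is the saddle point? The transition state lies at 52% of the stretch of the path in which the bonds change. The blind forecast that the transition state would be late does not hold: judged by how far the bond changes have come, the transition state is central.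

How high is it? The calculation puts the climb at a barrier of 38.3 kcal/mol in electronic energy above the minimum at the reactant end of the path at B3LYP-D3(BJ)/def2-SVP in the gas phase. Beside it stands a barrier of 43.8 kcal/mol in electronic energy above the minimum at the reactant end of the path at ωB97M-V/def2-TZVP//B3LYP-D3(BJ)/def2-SVP in the gas phase. On the height, the blind forecast of 44.0 kcal/mol for the barrier in electronic energy above the minimum at the reactant end of the path at B3LYP-D3(BJ)/def2-SVP in the gas phase came out 5.7 kcal/mol too high.

Do the two bonds change together, or one after the other? Look at where each one passes its midpoint. C5-O1 is half changed at 38% of the stretch of the path in which the bonds change, and C2-C9 is half changed at 62% of that stretch. The blind forecast that C5-O1 would change before C2-C9 along the path holds: along the path C2-C9 lags behind C5-O1. The overall course: the forecast that the path would run in one stage holds: along the path the bonds change in one stage.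

Now cross to the far side of the saddle point and look at the same two bonds once more, at the last point of the stretch. 96% into the stretch of the path in which the bonds change, the electronic energy at B3LYP-D3(BJ)/def2-SVP in the gas phase stands at 20.0 kcal/mol above the minimum at the reactant end of the path; C2-C9 is 2.32 Å long (bond order 0.10), C5-O1 is 2.55 Å long (0.02).

At 96% of that stretch the path is not yet at its end: the energy there lies 17.7 kcal/mol above the minimum at the product end of the path. The calculation finds a 2.3 kcal/mol reaction energy in electronic energy between the minima at the two ends of the path at B3LYP-D3(BJ)/def2-SVP in the gas phase.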